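Here is the step on the board, and I want you to read it with me: `C[c:2]1[n:1][n:8](-c2cccc(C(=O)C(F)(F)F)c2)[c:9](=O)[o:6]1>>C[C:2]#[N+:1][N-:8]c1cccc(C(=O)C(F)(F)F)c1.O=[C:9]=[O:6]`. What sits at the reacting atoms? Start at C2: it carries a methyl group, and that is its only substituent outside the ring. Its neighbour N1 carries no substituent at all. N8 carries the aryl group, a benzene ring with a trifluoroacetyl group at the meta position. C9 is a carbonyl carbon, bonded to three heteroatoms: N8, O6 and the exocyclic oxygen. O6 links C9 back to C2. How large is the ring? Count along with me: C2, N1, N8, C9, O6, so you have a five-membered ring.

Now, which bonds have to go? Look at the right-hand side, where you find carbon dioxide, made of C9, O6 and the exocyclic oxygen. That fragment is attached to nothing else, so C2-O6 breaks and N8-C9 breaks. Two bonds break, and no new bond forms between separate atoms: the ring comes apart into two molecules. In the carbon dioxide, C9-O6 rises to a double bond. What is left of the ring is an open chain, in which C2-N1 is drawn as a triple bond. N1 bears a formal plus charge and N8 a formal minus charge, so this product is neutral overall. The nitrogen-nitrogen bond stays on both sides. What happens to the trifluoroacetyl group and the methyl group? Nothing as drawn: each appears unchanged in the product, still on the aryl ring and on C2 respectively.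

So how high is the barrier to this ring opening?

No structure was relaxed in a solvent: each number there rests on single points at the gas-phase geometries and is set against the gas phase; energies are electronic, at B3LYP-D3(BJ)/def2-SVP, the barrier counted from the minimum at the reactant end of the path; 0.5 kcal/mol or less counts as about the same. The calculation gives this step a barrier of 53.4 kcal/mol in the gas phase. In the conductor-like model acetonitrile lowers the barrier by 3.8 kcal/mol and toluene lowers it by 2.0 kcal/mol. In SMD acetonitrile lowers the barrier by 3.6 kcal/mol and toluene lowers it by 1.8 kcal/mol. For each solvent the two continuum models, the conductor-like one and SMD, give barriers within 0.5 kcal/mol of each other. By charge is meant the IAO charge. The labelled atoms are the methyl-bearing carbon C2, the unsubstituted nitrogen N1, the aryl-bearing nitrogen N8, the carbonyl carbon C9 and the ring oxygen O6, and the bonds that change at them are C2-O6 and N8-C9, which break, and C2-N1 and C9-O6, which gain bond order. Signs aside, the labelled atoms bear about as much charge at the transition state as at the reactant end of the path. Of every 100 steps computed alike whose labelled atoms bear about as much charge, signs aside, at the transition state, acetonitrile in the conductor-like model lowers the barrier in 46, leaves it about the same in 36 and raises it in 18: this step is one of the 46 with the lower barrier; in SMD acetonitrile lowers this step's barrier.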